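The forecaster could see the two drawn structures, the bonds that change, the level of theory and the medium. It could see no energy, no distance and no bond order from the calculation.

What do the structures show? The reactant `C[c:7]1[c:6](O)o[cH:3][c:5]1O` is a five-membered ring of four carbons and one oxygen, with hydroxy groups on C6 and C5 and a methyl group on C7. C6 and C3 are the two carbons joined to the ring oxygen. In the product `C[C:7]1=[C:5](O)[CH:3]2O[C:6]21O` a new bond C6-C3 forms across the ring. C6, C3 and the oxygen then make a ring of three atoms, and C6, C3, C5 and C7 make a ring of four.

How high should the barrier be? The forecaster reasoned that the ring would give up all of its delocalisation in this step. It expected the product, with two small fused rings, to lie high above the reactant. The forecaster judged that the hydroxy and methyl groups would help only marginally. It therefore expected a very large barrier.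

Where on the path should the saddle point lie? The forecaster argued that a product so high in energy should come with a late transition state. It expected the ring to be close to its final shape before C6-C3 was substantially made. For the distance between C6 and C3 at the saddle point it guessed a value between the separation it assumed for the flat ring and the one it assumed for the bicycle.

What does the geometry look like? At this level the saddle point has C6-C3 at 1.89 Å at the transition state, against C6-C3 at 1.46 Å at the product end of the path. It carries a single imaginary frequency of 504i cm-1, and the path has a single stage.

How far have the bonds changed there? A convention is needed: by bond order is meant the Wiberg bond order in the IAO basis, by charge the IAO charge, at B3LYP-D3(BJ)/def2-SVP. The calculation gives a bond order of 0.44 for C6-C3 at the transition state, and C6-C3 stands at 40% of its change in bond order. Around the four-membered ring it gives a bond order of 0.97 for C6-C7, a bond order of 1.58 for C5-C7 and a bond order of 1.03 for C5-C3.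

Where does the charge sit? The calculation puts 0.37 e on C6 at the reactant end of the path and 0.52 e on C6 at the transition state. For the other end of the new bond it gives -0.09 e on C3 at the reactant end of the path and -0.23 e on C3 at the transition state.

What does the step cost? For what comes now, energies are given in electronic energy at M06-2X/def2-TZVP//B3LYP-D3(BJ)/def2-SVP in the gas phase, unless something else is named, and a barrier is counted from the minimum at the reactant end of the path. This level gives a barrier of 82.5 kcal/mol and a reaction energy of 57.3 kcal/mol between the minima at the two ends of the path at M06-2X/def2-TZVP.

What became of the guesses? On the distance: the blind forecast of 1.95 Å for C6-C3 at the transition state came out 0.06 Å too long, which counts as a hit. On the place of the saddle point: the blind forecast that the transition state would be late does not hold: the saddle point is early. On the height: the blind forecast of 65.0 kcal/mol for the barrier at M06-2X/def2-TZVP came out 17.5 kcal/mol too low.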